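`C[C@@H](O)[C@@H:3]([OH:1])[CH:7]=[O:9]`

Which of C7-H3, O9-H1, C3-H3 and O1-H1 are made and which are broken in `C[C@@H](O)[C@@H:3]([OH:1])[CH:7]=[O:9]>>C[C@@H](O)[C:3](=[O:1])[CH2:7][OH:9]`, and how far does its barrier depend on the kind of calculation?

The bonds that change in this step: a carbon-hydrogen bond forms, a hydrogen-oxygen bond forms, a carbon-hydrogen bond breaks, a hydrogen-oxygen bond breaks, a carbon-oxygen single bond becomes a double bond and a carbon-oxygen double bond becomes a single bond; the members of its class, steps that start from one molecule, drawn from two public data sets and recomputed here, share this pattern. In the steps of one class the same bonds change and the same ones share an atom; the members have at most 10 non-hydrogen atoms.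

Let us take the structures slowly. C7-H3 and O9-H1 have to form, and C3-H3 and O1-H1 have to break. The reactant is a chain of four carbons with an aldehyde group at one end and a methyl group at the other, and it carries two hydroxyl groups. C7 is the aldehyde carbon: it bears one hydrogen, is double-bonded to O9 and is joined to C3. C3 bears H3 and the hydroxyl oxygen O1, which carries H1. Its remaining bond goes to the carbon that holds the second hydroxyl group and the methyl group. Both hydrogens that change partners therefore start on the same carbon-oxygen unit, and their new partners are C7 and O9. At the saddle point the reacting atoms form a ring of six atoms. C3-O1 rises to a double bond and C7-O9 drops to a single bond. The product is a hydroxy ketone: C3 is now a ketone carbon with no hydrogen on it, and C7 is a methylene carbon that bears the former H3 and the new hydroxyl oxygen O9, which carries the former H1.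

Geometries from B3LYP-D3(BJ)/def2-SVP; on them electronic energies in the gas phase, barriers from the minimum at the reactant end of the path. This step's barrier reads 41.7 kcal/mol at B3LYP/def2-SVP and 41.9 kcal/mol at B3LYP-D3(BJ)/def2-SVP, a move by +0.2 kcal/mol. Over 80 steps of the class, computed alike, that change has a median of -0.5 kcal/mol; its middle eight tenths run from -1.2 kcal/mol to +0.1 kcal/mol: this step lies over the upper end of that span. In the median the class hardly moves, by -0.5 kcal/mol: what matters is the allowance; for a next step of this class computed alike, add the class's median to its barrier at B3LYP/def2-SVP and allow 0.7 kcal/mol either way for the barrier at B3LYP-D3(BJ)/def2-SVP: it held in eight of ten or more of these steps. This step's own barriers, 41.7 kcal/mol at B3LYP/def2-SVP and 41.9 kcal/mol at B3LYP-D3(BJ)/def2-SVP, differ by 0.2 kcal/mol; once the median is added the distance is 0.7 kcal/mol (the sum: 41.2 kcal/mol): within the allowance; on this step the median added makes the miss larger, not smaller; the allowance is the greater distance from the median to an end of the span, so a step past the end nearer the median may still lie within it. This step belongs to the 80 steps counted.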